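`[CH3:8][OH:9].CCOC(C)(C)[CH:6]=[O:7]>>[CH2:8]=[O:9].CCOC(C)(C)[CH2:6][OH:7]`

`[CH3:8][OH:9].CC(C)(c1cccc(Cl)c1)[CH:6]=[O:7]>>[CH2:8]=[O:9].CC(C)(c1cccc(Cl)c1)[CH2:6][OH:7]`

As drawn, from left to right, either reaction is an uncatalysed transfer of two hydrogens from an alcohol to a carbonyl group.

Same in both: the alcohol is methanol, with C8 bonded to O9, H8 on C8 and H9 on O9. The partner is an aldehyde with its carbonyl group at C6 and O7. C6 is attached to a carbon that carries no hydrogen and bears two methyl groups and one further group. Reacting bonds, for both: two form, H8-C6 and H9-O7, and two break, H8-C8 and O9-H9. C8-O9 rises to a double bond and C6-O7 drops to a single bond.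

The one thing changed is that further group. In the ethoxy member it is an ethoxy group, bound through its oxygen. In the 3-chlorophenyl member it is a benzene ring bound through a ring carbon, with a chlorine atom on the ring meta to that carbon. Note for later: either group sits next to C6, on the neighbouring carbon, and that carbon neither gains nor loses a bond. Products: formaldehyde, made of C8 and O9 with their hydrogens, and a primary alcohol in which C6 is a methylene carbon carrying the former H8 and O7 is a hydroxyl oxygen carrying the former H9. That alcohol keeps the changed group of its member.

The barriers are told in electronic energy, in the gas phase; the energies at both levels rest on the geometries optimised at B3LYP-D3(BJ)/def2-SVP; both members' barriers are counted from the separated molecules; gaps of 1.0 kcal/mol or less are left uncalled.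

At B3LYP/def2-SVP the barrier is 24.0 kcal/mol for the ethoxy member and 26.3 kcal/mol for the 3-chlorophenyl member: the ethoxy member has the lower one, by 2.3 kcal/mol.

The barriers at B3LYP-D3(BJ)/def2-SVP are 19.5 kcal/mol for the ethoxy member and 21.5 kcal/mol for the 3-chlorophenyl member: the ethoxy member has the lower one, by 2.0 kcal/mol.

From B3LYP/def2-SVP to B3LYP-D3(BJ)/def2-SVP the ethoxy member's barrier moves by -4.5 kcal/mol and the 3-chlorophenyl member's by -4.8 kcal/mol; taken as the 3-chlorophenyl member's barrier less the ethoxy member's, the gap is +2.3 kcal/mol at B3LYP/def2-SVP and +2.0 kcal/mol at B3LYP-D3(BJ)/def2-SVP, a move of 0.3 kcal/mol.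

Taking the counted pairs of the class together, 250 pairs of 226 reactions, barriers move by 5.2 kcal/mol in the median, gaps by 0.6 kcal/mol, each taken without its sign; in eight of ten pairs the gap moves by 1.2 kcal/mol at most; of the 144 pairs whose gap is called at B3LYP/def2-SVP, the order is kept at B3LYP-D3(BJ)/def2-SVP by 111, turned round by none and too close to call for 33; this pair is among those counted.

Should a further pair of this class come up, the gap at B3LYP/def2-SVP stands for the gap at B3LYP-D3(BJ)/def2-SVP, give or take 1.2 kcal/mol in eight cases of ten; the barriers themselves move at least twice as far: 5.2 kcal/mol in the median against 0.6 kcal/mol; what is counted is how the change of level carries through a pair, not the error of either level.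

Here the gap moves by 0.3 kcal/mol and so lies within the 1.2 kcal/mol that eight of ten keep; and the order stands: the lower barrier is the ethoxy member's at B3LYP/def2-SVP and at B3LYP-D3(BJ)/def2-SVP.

How often such an estimate holds was counted on some computed cases of the class; for further cases it may hold less often.

The barriers are better taken from ωB97M-V/def2-TZVP, which on the same geometries gives 28.8 kcal/mol for the ethoxy member and 30.5 kcal/mol for the 3-chlorophenyl member.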